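`C[S@@:8]([CH2:4][C:7](c1cccc(F)c1)=[CH2:1])=[O:6]>>C[S:8][O:6][CH2:1][C:7](c1cccc(F)c1)=[CH2:4]`

`COC(=O)C[C:7](=[CH2:1])[CH2:4][S@@:8](C)=[O:6]>>COC(=O)C[C:7]([CH2:1][O:6][S:8]C)=[CH2:4]`

The two reactions drawn here belong to one class: read from left to right, each is a [2,3]-sigmatropic rearrangement of an allylic sulfoxide or selenoxide (the Mislow-Evans type).

One change of constitution separates the two structures: the group on C7 is a 3-fluorophenyl ring in the 3-fluorophenyl member and a (methoxycarbonyl)methyl chain in the (methoxycarbonyl)methyl member. Everything else in the drawings is shared, except that the two reactants are drawn with opposite configurations at S8, which does not affect the barriers. Each reactant is a methyl sulfoxide: S8 carries a methyl group, the oxygen O6 and the allyl carbon C4. C4 is a methylene joined to C7, and C7 is double-bonded to the terminal methylene C1. Both members run through the same bond changes. C1-O6 forms. C4-S8 breaks. S8-O6 drops to a single bond, C1-C7 drops to a single bond, and C7-C4 rises to a double bond. So the allyl unit swaps ends: C1 now carries oxygen, and C4 ends up as the terminal methylene. Note where the varied group sits: C7 is the middle carbon of the allyl unit, neither of the drawn bonds that form or break touches it, and it is bonded directly to C1 and C4, the two carbons that they do touch. In the 3-fluorophenyl member the fluorine stands meta on the ring, further off; in the (methoxycarbonyl)methyl member, a methylene links the ester group to C7. Each product is a sulfenate ester: S8 keeps its methyl group and is bonded to O6, O6 to C1, and C1 to C7.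

The two barriers have the same kind of zero: the reactant at its lowest located minimum; the numbers compared are electronic energies at B3LYP-D3(BJ)/def2-SVP; gaps of 1.0 kcal/mol or less are left uncalled; no structure is optimised anew in the solvent model: the geometries are the gas-phase ones. The 3-fluorophenyl member's barrier stands at 12.2 kcal/mol and the (methoxycarbonyl)methyl member's at 15.8 kcal/mol in the gas phase; the gap is 3.6 kcal/mol, and the lower barrier is the 3-fluorophenyl member's. The barriers in a conductor-like polarizable continuum model of acetonitrile are 15.6 kcal/mol for the 3-fluorophenyl member and 18.7 kcal/mol for the (methoxycarbonyl)methyl member; the 3-fluorophenyl member's is the lower by 3.1 kcal/mol. The barriers move by +3.4 kcal/mol for the 3-fluorophenyl member and by +2.9 kcal/mol for the (methoxycarbonyl)methyl member between the gas phase and the conductor-like model of acetonitrile: the gap (the (methoxycarbonyl)methyl member's barrier less the 3-fluorophenyl member's) goes from +3.6 kcal/mol to +3.1 kcal/mol and so moves by 0.5 kcal/mol. Over 155 counted pairs, made of 130 reactions of this class, a single barrier moves by a median of 2.7 kcal/mol, the gap of a pair by a median of 0.5 kcal/mol, signs left aside; eight of ten gaps stay within 1.4 kcal/mol; where the gap is called in the gas phase, in 99 pairs, the order holds in the conductor-like model of acetonitrile in 83, turns in none and is too close to call in 16; this pair is among those counted. For a further pair of this class, the estimate of the gap in the conductor-like model of acetonitrile is the gap in the gas phase, to within 1.4 kcal/mol in eight cases of ten; against a gap's 0.5 kcal/mol, a barrier's own median move is 2.7 kcal/mol: twice as much or more; how true the continuum model is lies outside these numbers. This pair's gap moves by 0.5 kcal/mol, within the allowance of 1.4 kcal/mol; the order of the two holds, with the 3-fluorophenyl member the lower in the gas phase as in the conductor-like model of acetonitrile.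

How often such an estimate holds was counted on some computed cases of the class; for further cases it may hold less often.

With the geometries unchanged, a better level, ωB97M-V/def2-TZVP, gives gas-phase barriers of 24.9 kcal/mol for the 3-fluorophenyl member and 29.9 kcal/mol for the (methoxycarbonyl)methyl member.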